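In the ring of `CO[c:9]1[cH:6][cH:4][cH:1]oc1=O`, C9 carries the methoxy group and stands next to the lactone carbonyl carbon, while C1 carries a hydrogen and is bonded to the ring oxygen. In `[CH:7]#[C:2]SC`, C2 carries the methylthio group and C7 is the terminal carbon with its hydrogen. The step as drawn is `CO[c:9]1c(=O)o[cH:1][cH:4][cH:6]1.CS[C:2]#[CH:7]>>CO[C@@:9]12C(=O)O[C@@H:1]([CH:4]=[CH:6]1)[C:2](SC)=[CH:7]2`. As drawn, from left to right, this step is a Diels-Alder reaction of a 2-pyrone with an alkyne. Two bonds form, C9-C7 and C1-C2. In the drawn structures C6-C4 rises to a double bond, C9-C6 and C4-C1 drop to single bonds, and C2-C7 drops from a triple to a double bond.

From these structures the forecaster expected one concerted event with a single saddle and no intermediate. The forecaster reasoned that the methylthio group would push density onto C7 and that the lactone carbonyl would make the ring electron-poor. It reasoned that C7 would be the most nucleophilic atom and, probably mistakenly, that C9 would be the most electrophilic end of the diene (in such a pyrone that is usually the end bonded to the ring oxygen, here C1). Bonding between C7 and C9 should also leave partial positive charge on C2, where sulfur could stabilize it. The forecaster concluded that C9-C7 would change before C1-C2. The forecaster thought that alkynes would be modest partners and that the pyrone would have to give up ring delocalization, and it expected these costs to show in the barrier above the complex. The forecaster judged that the lost delocalization and the activated alkyne would place the transition state midway on the path.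

Along the path, energies are given in electronic energy at B3LYP-D3(BJ)/def2-SVP in the gas phase, unless something else is named, and a barrier is counted from the complex of the two partners, and the bond orders are of Wiberg's kind, in the IAO basis. The atoms to watch are C9 and C7, and C1 and C2: at 4% of the stretch of the path in which the bonds change the electronic energy at B3LYP-D3(BJ)/def2-SVP in the gas phase is 11.2 kcal/mol above the complex of the two partners, with C9-C7 at 2.58 Å (bond order 0.06), C1-C2 at 2.62 Å (0.06).

Where does the transition state lie? The transition state comes at 39% of the stretch of the path in which the bonds change. The blind forecast that the transition state would be central does not hold: the two forming bonds have made 32% of their change in bond order at the transition state, on average: by that measure (under 40% early, over 60% late) it is early; where it lies on the way, in per cent of the stretch, is another measure. How many stages does the path have? The blind forecast that the path would run in one stage holds: the path has a single stage.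

How high is the saddle? The calculation gives a 22.3 kcal/mol barrier in electronic energy above the complex of the two partners at ωB97M-V/def2-TZVP//B3LYP-D3(BJ)/def2-SVP in the gas phase. The path's own profile has a 19.5 kcal/mol barrier in electronic energy above the complex of the two partners at B3LYP-D3(BJ)/def2-SVP in the gas phase. The blind forecast of 27.0 kcal/mol for the barrier in electronic energy above the complex of the two partners at B3LYP-D3(BJ)/def2-SVP in the gas phase was 7.5 kcal/mol too high.

Do C9-C7 and C1-C2 change together or one after the other? C9-C7 reaches half of its change at 55% of the stretch of the path in which the bonds change, and C1-C2 reaches half of its change at 48% of that stretch. The blind forecast that C9-C7 would change before C1-C2 along the path is one that these numbers lean against: they put C1-C2 ahead, though not by enough on every measure for a firm call.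

Now to C9-C7 and C1-C2: at 97% of the stretch of the path in which the bonds change the electronic energy at B3LYP-D3(BJ)/def2-SVP in the gas phase is 18.7 kcal/mol below the complex of the two partners, with C9-C7 at 1.70 Å (bond order 0.86), C1-C2 at 1.56 Å (0.95). The point at 97% of that stretch is not the path's end: its energy stands 13.5 kcal/mol above the minimum at the product end of the path. The path as a whole carries a reaction energy of -32.2 kcal/mol in electronic energy between the minima at the two ends of the path at B3LYP-D3(BJ)/def2-SVP in the gas phase.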